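`C[C:5]1(C)[CH:1]=[CH:2][C:6](c2ccncc2)=[CH:9][S:7]1`

Two methyl groups sit on C5, and a pyridine ring, joined through the carbon opposite its nitrogen, sits on C6, in the reaction as drawn: `C[C:5]1(C)[CH:1]=[CH:2][C:6](c2ccncc2)=[CH:9][S:7]1>>C[C:5](C)=[CH:1]/[CH:2]=[C:6](/c1ccncc1)[CH:9]=[S:7]`. The step drawn here, read from left to right, is a six-electron ring opening of a 2H-thiopyran, in which the bond from sulfur to the saturated ring carbon breaks, to an open-chain thiocarbonyl compound with a cis middle double bond. On the left stands a six-membered ring of S7, C5, C1, C2, C6 and C9, with sulfur as the one atom in it that is not carbon. C5 has no hydrogen: its four bonds go to S7, C1 and the two methyl groups. C1, C2 and C9 each carry one hydrogen. The ring holds two carbon-carbon double bonds, C1-C2 and C6-C9, linked through the single bond C2-C6, and S7 has single bonds to C5 and C9. On the right stands an open chain that runs from C5 through C1, C2, C6 and C9 to S7, with sulfur at its end, bonded to C9 alone. S7-C5 breaks, and no pair of atoms has a bond on the right that it lacked on the left. S7-C9 rises to a double bond. C5-C1 rises to a double bond. C2-C6 rises to a double bond. C1-C2 drops to a single bond. C6-C9 drops to a single bond. Electronic energies in the gas phase are used throughout; a reaction energy is the difference between the reactant and the product, each at its lowest located minimum; both levels are run on one set of geometries, from B3LYP-D3(BJ)/def2-SVP. This step's reaction energy is 10.3 kcal/mol at B3LYP/def2-SVP and 13.8 kcal/mol at B3LYP-D3(BJ)/def2-SVP; the shift is +3.5 kcal/mol. For this class (290 counted steps), the median shift is +2.7 kcal/mol and eight of ten fall between +1.4 kcal/mol and +4.0 kcal/mol; this step is among those counted and lies inside that span. On a further step of the class, the reaction energy at B3LYP-D3(BJ)/def2-SVP is estimated as the one at B3LYP/def2-SVP plus 2.7 kcal/mol, with a margin of 1.3 kcal/mol, that span's farthest reach from its median; such a margin covers the move from one level to the other and says nothing of the error left at the second. For this step the rule yields 10.3 kcal/mol plus 2.7 kcal/mol, that is 13.0 kcal/mol; the value computed at B3LYP-D3(BJ)/def2-SVP is 13.8 kcal/mol; the difference, 0.8 kcal/mol, is inside the margin.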